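A: `C[C:6](=O)[CH2:9]/[C:10](N)=[CH:1]/N>>C[C:6](=O)[C@@:10]1(N)[C@H:1](N)[CH2:9]1` and `C#C/C=[N:8]\C=[CH2:7]>>[H]/[C-:7]=C/[NH+:8]=C\C#C`: call them the first reaction and the second reaction, in that order. Once each electronic barrier has been carried on to a free energy, do the two still stand in the same order and at the same distance from one another?

B: The structures come ahead of any energy. What is the starting molecule of the first reaction?

A: `C[C:6](=O)[CH2:9]/[C:10](N)=[CH:1]/N` is a methyl ketone. C6 is the carbonyl carbon; it carries the methyl group on one side and the methylene carbon C9 on the other. C9 is joined to C10, and C10 is doubly bonded to C1. C10 bears an amino group, and C1 bears an amino group and one hydrogen.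

B: A ketone, then, with a diamino alkene one methylene away from the carbonyl carbon. Which bonds change?

A: Four bonds change. C9-C6 breaks, and the acetyl group leaves the methylene carbon. C6-C10 forms, and the acetyl group now sits on the neighbouring carbon. C9-C1 forms, a new bond from the methylene carbon to the other end of the alkene. C10-C1 drops to a single bond.

B: What is there at the end?

A: It ends as `C[C:6](=O)[C@@:10]1(N)[C@H:1](N)[CH2:9]1`. The product holds a three-membered carbon ring made of C10, C1 and C9. C10 carries both the acetyl group and its amino group, C1 keeps its amino group and its hydrogen, and C9 is still a methylene. The alkene is gone, the carbonyl group is untouched, and stereocentres are drawn at C10 and C1 that the open chain did not have.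

B: How are the reacting atoms arranged at the saddle point?

A: In the transition state the reacting atoms form a ring of four atoms: C6, C9, C10 and C1. Each hydrogen stays on the atom that held it at the start.

B: Now the second reaction.

A: `C#C/C=[N:8]\C=[CH2:7]` is an open conjugated chain. A terminal alkyne stands at one end, then a carbon doubly bonded to N8, then a vinyl group on N8 whose end carbon is C7. H7 is one of the two hydrogens on C7. One unlabelled carbon stands between C7 and N8.

B: What changes there?

A: Two bonds. C7-H7 breaks and N8-H7 forms. The hydrogen moves from the end carbon of the vinyl group to the nitrogen. The product `[H]/[C-:7]=C/[NH+:8]=C\C#C` is drawn with a positive formal charge on N8, which now bears the former H7, and a negative formal charge on C7, which keeps one hydrogen. The alkyne and both double bonds are drawn where they were, and the chain of carbon and nitrogen atoms is unchanged.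

B: Where are the two alike, and where are they apart, going by the drawings?

A: Alike: each is a rearrangement within a single open-chain molecule, and each starting molecule has a carbon-carbon double bond with nitrogen on it. Apart: in one the carbon skeleton is rebuilt, an acetyl group migrates and a ring closes; in the other the skeleton is kept and a pair of formal charges appears. One molecule has a ketone and two amino groups, the other an alkyne and an imine nitrogen.

B: And on hydrogen, and on the count of molecules?

A: On those two points, in the second reaction a hydrogen is among the atoms whose bonds form or break, in the first reaction none is; both start from one molecule and end as one.

B: On what footing do the energies stand?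

A: The level is ωB97M-V/def2-TZVP on geometries from B3LYP-D3(BJ)/def2-SVP in the gas phase throughout; each barrier is counted from the minimum at the reactant end of the path. Zero-point and thermal terms come from the frequencies at B3LYP-D3(BJ)/def2-SVP, at 298.15 K.

B: The five kinds of energy, then.

A: For the first reaction, in kcal/mol: 65.4 in electronic energy, 63.3 with zero-point energy, 62.7 as an enthalpy, 64.9 as a free energy (harmonic, 1 atm), 64.3 as a free energy (low modes after Grimme, 1 M). For the second reaction, in kcal/mol: 70.3 in electronic energy, 66.9 with zero-point energy, 66.8 as an enthalpy, 67.0 as a free energy (harmonic, 1 atm), 67.0 as a free energy (low modes after Grimme, 1 M).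

B: What does zero-point energy do to each barrier?

A: In the calculation, zero-point energy shifts the second reaction's barrier by -3.4 kcal/mol and the first reaction's by -2.1 kcal/mol; 1.3 kcal/mol lies between the two steps, and the lower one is the second reaction's.

B: And the step from enthalpy to free energy?

A: There, going from enthalpy to free energy (harmonic, 1 atm) moves the first reaction's barrier by +2.2 kcal/mol and the second reaction's by +0.2 kcal/mol: the first reaction's step is the higher by 2.0 kcal/mol.

B: How do the two zero-point steps stand among other computed reactions of their kinds?

A: Against its own kind, -2.1 kcal/mol is the first reaction's zero-point step; the 4,051 computed reactions from one molecule with no hydrogen among the atoms whose bonds form or break have a median of -1.8 kcal/mol, with the first tenth at -3.3 kcal/mol and the last at -0.8 kcal/mol: it lies between the two tenths. Likewise, -3.4 kcal/mol is the second reaction's zero-point step; the 2,900 computed reactions from one molecule with a hydrogen among the atoms whose bonds form or break have a median of -3.7 kcal/mol, with the first tenth at -5.5 kcal/mol and the last at -2.6 kcal/mol: it lies between the two tenths.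

B: What of the change of standard state?

A: From 1 atm to 1 M neither free-energy barrier moves: in each reaction one species becomes one saddle point.

B: Back to the opening question.

A: The calculation finds that the second reaction's barrier is the higher in both: by 4.9 kcal/mol in electronic energy and by 2.7 kcal/mol in free energy (low modes after Grimme, 1 M), a gap narrower by 2.2 kcal/mol.

B: Is the order of the two zero-point steps common among pairs of this kind?

A: By the count over computed pairs, the zero-point step is the lower where a hydrogen is among the atoms whose bonds form or break, as in 81 of 100 pairs of this kind.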